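`C[C:9](C)=[C:3]=O.N[CH:2]=[O:4]`

On seeing the two structures, the forecaster thought of a four-membered lactone ring closing between a cumulated carbon and a carbonyl group. The drawn structures show what has to happen. C3-O4 forms, C9-C2 forms, and the product `C[C:9]1(C)[C:3](=O)[O:4][CH:2]1N` carries both methyl groups on C9 and the amino group on C2.

Which end of the ring would be made more readily? The forecaster reasoned that C3 should attract the oxygen O4 strongly. It reasoned that the nitrogen lone pair would push electron density toward O4, and that the same donation would leave C2 a poorer target for C9. From this the forecaster expected the carbon-oxygen contact to be short at the saddle point, and it expected the carbon-carbon contact to remain long there.

How high would the climb be? The forecaster expected the amino group to make the barrier greater than a simple aldehyde would show. It thought the two methyl groups on C9 would help the carbon-carbon closure somewhat, but it expected no great relief for the barrier from them.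

Where along the way would the saddle point lie? The forecaster pictured one advanced contact averaged against one that would only be starting, and it guessed a position midway between the two ends.

Now to the names used by the calculation: partner A is `C[C:9](C)=[C:3]=O`, which bears C3 and C9, and partner B is `N[CH:2]=[O:4]`, which bears C2 and O4. The reacting atoms form a ring of four atoms at the transition state.

The carbon-carbon contact comes up for inspection at this point. The optimised saddle point has C9-C2 measuring 2.41 Å at the transition state, against C9-C2 measuring 1.55 Å at the product end of the path. The blind forecast of 2.35 Å for C9-C2 at the transition state came out 0.06 Å too short, which counts as a hit.

Next comes the carbon-oxygen contact. In the same structure one finds C3-O4 measuring 1.60 Å, which compares with C3-O4 measuring 1.36 Å at the product end of the path. On this distance, the blind forecast of 1.80 Å for C3-O4 at the transition state came out 0.20 Å too long.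

How high is the climb? A word on conventions: what follows is electronic energy at ωB97M-V/def2-TZVP on geometries from B3LYP-D3(BJ)/def2-SVP in the gas phase wherever nothing else is named, with each barrier counted from the separated molecules. The calculation gives a 25.0 kcal/mol barrier in electronic energy above the separated molecules at ωB97M-V/def2-TZVP//B3LYP-D3(BJ)/def2-SVP in the gas phase. As to that height, the blind forecast of 31.0 kcal/mol for the barrier in electronic energy above the separated molecules at ωB97M-V/def2-TZVP//B3LYP-D3(BJ)/def2-SVP in the gas phase came out 6.0 kcal/mol too high.

How far have the bonds come at the saddle point? For what follows, by bond order is meant the Wiberg bond order in the IAO basis, by charge the IAO charge, at B3LYP-D3(BJ)/def2-SVP. According to the bond orders, C3-O4 has made 58% of its change in bond order at the transition state, while C9-C2 has made 27% of its change in bond order. Computed over both, on average the two forming bonds stand at 42% of their change in bond order. Regarding the position of the saddle point, the blind forecast that the transition state would be central holds: the transition state is central.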